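In the reaction `[CH:9]#[N+:8][CH2-:1].C[C:6]#[C:4]C1OCCO1>>C[C:6]1=[C:4](C2OCCO2)[CH:9]=[N:8][CH2:1]1`, a methyl group sits on the alkyne carbon C6, and a dioxolane ring sits on the alkyne carbon C4, attached through the ring carbon between its two oxygen atoms. The other reactant is an ylide, a chain of three heavy atoms that carries only hydrogen atoms as substituents. Its methine carbon C9 is triply bonded to N8, which bears a formal positive charge, and its methylene end C1 bears a formal negative charge. The ends of this chain add across the alkyne. C9-C4 forms between the methine carbon and the carbon bearing the dioxolane ring, and C1-C6 forms between the methylene end and the carbon bearing the methyl group. C4-C6 drops from a triple to a double bond, and the carbon-nitrogen triple bond of the ylide becomes a double bond. Both formal charges are gone from the neutral product. Its new ring has five atoms, four of carbon and one of nitrogen.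

This reaction's class has a card (a summary in numbers, counted over reactions of one class), which rests on 30 reactions of our own computing; each is, as drawn, a 1,3-dipolar cycloaddition of a nitrile ylide to an alkyne; without exception they pair a nitrile ylide with a disubstituted alkyne. Measured from the complex of the two partners, every barrier here is an electronic energy at ωB97M-V/def2-TZVP//B3LYP-D3(BJ)/def2-SVP in the gas phase. Half of the card's barriers lie under 13.1 kcal/mol, half over it; the middle eight tenths reach from 10.8 kcal/mol to 16.2 kcal/mol. As an estimate for a member left out, the median of the others has a mean absolute error of 1.7 kcal/mol; for 70% of the members it lies within two kcal/mol. The other members' median gives this reaction 13.2 kcal/mol. This reaction's barrier from the calculation itself is 12.5 kcal/mol. This barrier lies inside the span in which eight of ten of the card's barriers lie. By 0.7 kcal/mol the estimate is too high: a miss smaller than the card's mean error, 1.7 kcal/mol. At the saddle point, for C9-C4 eight of ten of the card's reactions have 2.33 Å to 2.51 Å, the card estimates 2.45 Å, and the calculation gives 2.38 Å; for C1-C6 eight of ten of the card's reactions have 2.42 Å to 2.63 Å, the card estimates 2.49 Å, and the calculation gives 2.54 Å. Of the two forming bonds, estimate and calculation have the same one as the longer: C1-C6.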